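`COc1c[c:7]([CH3:6])[c:3](-[c:4]2[c:2](C)cc(S(=O)(=O)NC(=O)Nc3ncc(Br)s3)[s:5]2)[cH:1]n1`
`Cc1c[c:12]([CH3:11])[c:14](-[c:15]2[c:8](O)ccc(-c3ccc4cc(C(=O)O)ccc4c3C)[cH:10]2)[c:13](C)c1`
`C[C:22](C)([CH3:18])[n:19]1nc[c:23](C)[c:24]1-[c:17]1[c:20]([CH3:16])cc(Oc2nccc3occc23)c[cH:21]1`

I start at the moving part, the single bond C3-C4 in case A, `COc1c[c:7]([CH3:6])[c:3](-[c:4]2[c:2](C)cc(S(=O)(=O)NC(=O)Nc3ncc(Br)s3)[s:5]2)[cH:1]n1`. It ties a pyridine ring with a methoxy group to a thiophene ring, and the thiophene carries a sulfonyl urea arm that ends in a bromothiazole. The step, each time, is a turn about the bond that joins two aromatic rings, by way of the flat form. Around C3-C4 of case A, C1 bears a hydrogen, C7 bears a methyl group, S5 is bare and C2 bears a methyl group. Behind both geometries and energies stands OrbMol v2, which is a neural network potential. I move to the bond C14-C15 in case B, `Cc1c[c:12]([CH3:11])[c:14](-[c:15]2[c:8](O)ccc(-c3ccc4cc(C(=O)O)ccc4c3C)[cH:10]2)[c:13](C)c1`. On one side I see a benzene ring with methyl groups. On the other I see a phenol ring, and that ring holds a methylnaphthalene with a carboxylic acid on it. Of the four atoms beside the axis of case B, C8 bears a hydroxy group, C10 bears a hydrogen, C12 bears a methyl group and C13 bears a methyl group. My last axis is the bond C17-C24 in case C, `C[C:22](C)([CH3:18])[n:19]1nc[c:23](C)[c:24]1-[c:17]1[c:20]([CH3:16])cc(Oc2nccc3occc23)c[cH:21]1`. Here a pyrazole ring with a tert-butyl group on nitrogen meets a benzene ring, and an ether oxygen links that benzene ring to a furopyridine. Around C17-C24 of case C, C21 bears a hydrogen, C20 bears a methyl group, N19 bears a branched alkyl carbon and C23 bears a methyl group. How do the three barriers rank, from lowest to highest? I take the drawings in turn and follow each axis from beginning to finish. In the flat form of case A C7 lines up with S5, and C1 with C2. The twist about C3-C4 of case A is about 65° at the start, 0° in the transition state and about 80° at the end. Where C7 of case A passes S5, the nearest approach is H6···S5 at 2.62 Å. Gas-phase electronic energy is meant, counted from the starting form. I write down a saddle point 7.3 kcal/mol above the start for case A. A single starting conformer stands behind each barrier. I note the final form as well. The end of case A lies at 0.3 kcal/mol against the start, which counts as level. I turn to the phenol now. Going through the plane brings C12 of case B past C10 and C13 past C8. The twist about C14-C15 of case B moves from about 75° through 5° at the saddle to about 80°. At the saddle point, where C12 of case B meets C10, H11···H10 is down to 1.90 Å. My notebook gets a barrier of 31.6 kcal/mol for case B. The end minus the start of case B comes to 0.1 kcal/mol, and the two count as level. Each molecule has a single located transition state here, and more may exist. I go on to the pyrazole and its tert-butyl group. At the saddle point C20 of case C faces N19 and C21 faces C23. At the start the twist about C17-C24 of case C is about 85°, at the saddle point 2°, at the end about 85°. Where C20 of case C passes N19, H16···H18 closes to 1.95 Å in the transition state. N19-C22 of case C turns as well on the way. The third entry is a 38.3 kcal/mol barrier for case C. The end of case C lies at 0.9 kcal/mol against the start, which counts as level. The potential imitates ωB97M-V in def2-TZVPD. I set the three entries side by side. From the lowest barrier to the highest the order is case A, case B, case C. I glance once again at the far ends: a bromothiazole, a naphthalene acid, a furopyridine. The molecules differ in more than the groups beside the axis.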